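Methyl member: `Fc1ccc([C:3]#[N+:5][O-:9])cc1.C/[CH:6]=[CH:8]/C>>C[C@@H:6]1[C:3](c2ccc(F)cc2)=[N:5][O:9][C@H:8]1C`

Formyl member: `Fc1ccc([C:3]#[N+:5][O-:9])cc1.C/[CH:8]=[CH:6]/C=O>>C[C@H:8]1[O:9][N:5]=[C:3](c2ccc(F)cc2)[C@@H:6]1C=O`

Each of the two reactions drawn here, read from left to right, is a 1,3-dipolar cycloaddition of a nitrile oxide to an alkene.

Single change between the two drawings: the group on C6, a methyl group in the methyl member, a formyl group in the formyl member. C6 is one of the two alkene carbons and takes on a new bond, so the varied group stands directly on a reacting atom. Note to self: the rest is shared. The other molecule in both members is one nitrile oxide: C3 triple-bonded to N5, N5 carrying the formal plus charge, O9 on N5 with the formal minus charge, and a para-fluorophenyl ring on C3. The alkene of the methyl member is a butene, with the double bond C6-C8, a methyl group on each of those carbons, drawn trans. The alkene of the formyl member is an unsaturated aldehyde with the same double bond, also drawn trans, a methyl group on C8 and the aldehyde carbon attached to C6. In both members two bonds form: C3-C6 and O9-C8. C6-C8 drops to a single bond and C3-N5 drops to a double bond. The products are five-membered rings, isoxazolines, with the ring atoms C3, N5, O9, C8, C6 in that order. C3 keeps the fluorophenyl ring, C8 has its methyl group, and C6 has the varied group: a methyl group in one product, an intact aldehyde in the other.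

A barrier means, for both members, the height above the separated molecules; the kind of energy and the level stay the same throughout: electronic energy, at B3LYP-D3(BJ)/def2-SVP; both media are asked on one set of geometries, optimised in the gas phase; two barriers that lie 1.0 kcal/mol or less apart count as too close to call.

The methyl member comes to a barrier of 9.9 kcal/mol in the gas phase, the formyl member to one of 5.4 kcal/mol, a gap of 4.5 kcal/mol with the formyl member as the lower.

In a conductor-like polarizable continuum model of toluene the barrier is 10.6 kcal/mol for the methyl member and 7.2 kcal/mol for the formyl member: the two lie 3.4 kcal/mol apart, and the formyl member has the lower barrier.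

Between the gas phase and the conductor-like model of toluene the two barriers move by +0.7 kcal/mol (the methyl member) and +1.8 kcal/mol (the formyl member); the gap between the two, counted as the formyl member's barrier less the methyl member's, changes from -4.5 kcal/mol to -3.4 kcal/mol, by 1.1 kcal/mol.

Taking the counted pairs of the class together, 781 pairs of 884 reactions, the median size of a barrier's move is 0.9 kcal/mol, that of a gap's move 0.2 kcal/mol; 0.4 kcal/mol or less holds for eight of ten gaps; among the 445 pairs with a called gap in the gas phase the order is the same in the conductor-like model of toluene for 420, the other way round for none and too close to call for 25; this pair is one of those counted.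

Turning to a further pair of the class, the gap in the conductor-like model of toluene is estimated as the gap in the gas phase, plus or minus 0.4 kcal/mol in eight cases of ten; the barriers themselves move at least twice as far: 0.9 kcal/mol in the median against 0.2 kcal/mol; these numbers are on the change of medium alone, not on how true the continuum model is.

The gap of this pair moves by 1.1 kcal/mol, which lies beyond the 0.4 kcal/mol of eight in ten; and the order stands: the lower barrier is the formyl member's in the gas phase and in the conductor-like model of toluene.

How often such an estimate holds was counted on some computed cases of the class; for further cases it may hold less often.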